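In `c1coc(-[c:4]2nc[cH:5][n:9][n:8]2)n1.Clc1cccc([C:2]#[CH:6])c1>>Clc1cccc(-[c:2]2[c:4](-c3ncco3)nc[cH:5][cH:6]2)c1.[N:8]#[N:9]`, C4 of the triazine `[cH:5]1cn[c:4](-c2ncco2)[n:8][n:9]1` carries an oxazole ring, attached through the oxazole carbon that lies between its oxygen and its nitrogen, and C4 itself stands between N8 and the ring nitrogen that bears no label. C5, the other ring carbon that reacts, carries hydrogen and is bonded to N9 and to an unlabelled ring carbon, while N8 and N9 are bonded to each other and carry no substituent. In the alkyne `[CH:6]#[C:2]c1cccc(Cl)c1`, C2 carries a phenyl ring with chlorine in the meta position, and the terminal C6 carries hydrogen. As drawn, from left to right, this step is a Diels-Alder reaction of a triazine or pyridazine with an alkyne in which dinitrogen leaves in the same kinetic step. From the saddle point the path followed at this level leads down to the aromatic ring and dinitrogen and passes the bicyclic adduct's geometry without stopping at a minimum. C4 and C5 lie para to each other in the triazine ring, and these two carbons take up the two alkyne carbons. Two bonds form: C5-C6 joins the two hydrogen-bearing carbons, and C4-C2 joins the oxazole-bearing carbon to the aryl-bearing alkyne carbon. Two bonds break, C5-N9 and N8-C4, and these cuts release N8 and N9 as dinitrogen, `N#N`. The new six-membered ring of the pyridine `Clc1cccc(-[c:2]2[cH:6][cH:5]cn[c:4]2-c2ncco2)c1` holds C2, C4, C5, C6, the unlabelled carbon and the one remaining nitrogen; C2 bears the chlorophenyl ring, C4 bears the oxazole ring next to the ring nitrogen, and C5 and C6 bear one hydrogen each. The geometries come from B3LYP-D3(BJ)/def2-SVP; the barriers, electronic energies in the gas phase, count from the separated molecules. At B3LYP-D3(BJ)/def2-SVP this step's barrier is 13.4 kcal/mol, at ωB97M-V/def2-TZVP 21.8 kcal/mol: a move by +8.4 kcal/mol. The median move among 296 steps of its class computed alike is +4.1 kcal/mol; eight of ten moves range from +3.0 kcal/mol to +6.4 kcal/mol: this step lies over the upper end of that span. The class's median added to the barrier at B3LYP-D3(BJ)/def2-SVP estimates the barrier at ωB97M-V/def2-TZVP for a next step computed alike, 2.3 kcal/mol being the allowance: eight of ten or more of the counted steps lay inside. By themselves this step's two barriers differ by 8.4 kcal/mol; the sum comes to 17.5 kcal/mol with the median, 4.3 kcal/mol away: outside the allowance. This step is itself among the 296 steps counted.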